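`COC(=O)[C:3]1=[CH:8][CH:10]=[C:9](C)[CH2:13][CH2:12]1.[CH2:1]=[CH2:7]`

H13-C1 and H12-C7 have to be made, and H13-C13 and C12-H12 have to be broken, in this reaction: `COC(=O)[C:3]1=[CH:8][CH:10]=[C:9](C)[CH2:13][CH2:12]1.[CH2:1]=[CH2:7]>>COC(=O)[c:3]1[cH:8][cH:10][c:9](C)[cH:13][cH:12]1.[CH3:1][CH3:7]`. The step drawn here, read from left to right, is a transfer of two hydrogens from a dihydroarene to an alkene, drawn as one step.

The dihydroarene is a six-membered carbon ring, with C3, C8, C10, C9, C13 and C12 in that order round it. Its two double bonds are C3-C8 and C10-C9, joined through the single bond C8-C10. C3 bears the methyl ester group and C9 bears a methyl group, and these two carbons stand opposite each other in the ring. C13 and C12 are neighbouring methylene carbons and the only saturated atoms of the ring. C13 is bonded to C9 and carries H13; C12 is bonded to C3 and carries H12. The alkene is ethene: two methylene carbons, C1 and C7, joined by a double bond, with no substituent on either. H13 and H12 start on adjacent ring carbons and end on adjacent carbons of the former alkene. C1-C7 drops to a single bond, and the alkene ends as ethane. The other product has a benzene ring in place of the diene ring, and C13 and C12 each bear one hydrogen.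

Harmonic frequencies, geometries and energies all come from B3LYP-D3(BJ)/def2-SVP; ideal gases, 1 atm each, 298.15 K; both barriers are heights above the separated molecules; throughout this class two molecules meet at the saddle point. From electronic to Gibbs free energy a barrier adds three changes: zero-point energy, thermal enthalpy, and entropy times minus the temperature. This step has an electronic barrier of 22.7 kcal/mol; in free energy it stands at 31.2 kcal/mol: a correction of +8.5 kcal/mol. By itself the entropy term is +11.9 kcal/mol: two molecules that moved freely are one unit at the saddle point, and that motion is now vibration. 50 steps counted for the class: a median correction of +8.7 kcal/mol, four in five between +8.4 kcal/mol and +9.8 kcal/mol; this step's correction lies inside that range. The electronic barrier of a further step, raised by 8.7 kcal/mol, estimates the barrier in free energy; the margin, 1.1 kcal/mol, was enough for at least four in five counted steps. On this step the rule predicts 31.4 kcal/mol, the calculation finds 31.2 kcal/mol, 0.2 kcal/mol away, inside the margin. This step's electronic barrier is better taken from ωB97M-V/def2-TZVP, which on the same geometries gives 33.5 kcal/mol.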